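Look at the drawing and ask what sits on or next to the reacting atoms: `[NH:6]=[NH+:5][NH-:9].COC(=O)[CH:7]=[CH2:2]>>COC(=O)[C@@H:7]1[NH:9][NH:5][NH:6][CH2:2]1`. As drawn, from left to right, this step is a 1,3-dipolar cycloaddition of an azimine to an alkene. Take the left side. The azimine is an open chain of three nitrogens, N6, N5 and N9, each carrying one hydrogen; N6 is doubly bonded to N5, N5 bears the formal positive charge and N9 the formal negative one. What is its partner? An alkene with a methylene end, C2, while C7 carries one hydrogen and the methoxycarbonyl group, an ester. And the right side? One neutral molecule: a saturated ring of five atoms, three nitrogens and two carbons, with C7 drawn as a stereocentre. Which bonds are new? N6-C2 forms at the methylene end, and N9-C7 forms at the carbon bearing the ester. Which are gone? You lose two double bonds: N6-N5 drops to a single bond, and C2-C7 drops to a single bond. The energies are electronic, in the gas phase; the geometries come from B3LYP-D3(BJ)/def2-SVP and stay the same at both levels; by reaction energy is meant the difference between the separate, relaxed molecules of the two sides. From B3LYP-D3(BJ)/def2-SVP to B3LYP-D3(BJ)/def2-TZVP this step's reaction energy goes from -34.8 kcal/mol to -28.6 kcal/mol: the reaction energy shifts by +6.2 kcal/mol. In this class, with 232 steps counted, the shift has its median at +10.0 kcal/mol; +8.5 kcal/mol to +11.5 kcal/mol holds eight of ten; this step, one of those counted, lies under that span. With a further step of this class in hand, its reaction energy at B3LYP-D3(BJ)/def2-SVP plus 10.0 kcal/mol stands for the one at B3LYP-D3(BJ)/def2-TZVP, usually to within 1.5 kcal/mol, as far as that span reaches from the median; it is the shift's spread that the margin measures: how near either level comes to the true value is another matter. Worked on this step, -34.8 kcal/mol plus 10.0 kcal/mol makes -24.8 kcal/mol, where B3LYP-D3(BJ)/def2-TZVP gives -28.6 kcal/mol, a gap of 3.8 kcal/mol, outside the margin.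

How often such an estimate holds was counted on some computed cases of the class; for further cases it may hold less often.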